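Student: What changes between the two sides of `C[c:2]1[n:3][n:10][cH:4][n:7][n:8]1.C[C:5]([N+](=O)[O-])=[CH2:6]>>C[C@@:2]12[N:3]=[N:10][C@@H:4]([N:7]=[N:8]1)[C@:5](C)([N+](=O)[O-])[CH2:6]2`?

Tutor: Begin at the reacting atoms and the groups they carry. The molecule on the left, `C[c:2]1[n:3][n:10][cH:4][n:7][n:8]1`, is a six-membered ring of four nitrogens and two carbons, running C2, N3, N10, C4, N7, N8 and back to C2. Its carbon C2 bears a methyl group, and C4 bears a hydrogen. The other molecule, `[CH2:6]=[C:5](C)[N+](=O)[O-]`, is an alkene: C5 bears a methyl group and a nitro group, and C6 is a methylene end.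

As drawn, from left to right, this step is a Diels-Alder reaction of an azine with an alkene.

On the product side stands `C[C@@:5]1([N+](=O)[O-])[CH2:6][C@:2]2(C)[N:3]=[N:10][C@H:4]1[N:7]=[N:8]2`. Two bonds are new: C2-C6 forms, and C4-C5 forms. The alkene bond C6-C5 drops to a single bond. In the old ring, C2-N3, C2-N8, N10-C4 and N7-C4 each drop to a single bond, while N3-N10 and N8-N7 each rise to a double bond. The product is a bicycle with C2 and C4 as bridgeheads, linked by three bridges of two atoms each: N3-N10, N8-N7 and C6-C5. It is drawn with defined configuration at C2, C4 and C5.

The geometries come from B3LYP-D3(BJ)/def2-SVP and stay the same at both levels; reaction energies are differences between the separate, relaxed molecules of the two sides; all energies are electronic energies in the gas phase.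

This step's reaction energy reads -20.0 kcal/mol at M06-2X/def2-TZVP and -23.3 kcal/mol at ωB97M-V/def2-TZVP, a shift of -3.3 kcal/mol.

Within the class, over 586 counted steps, the shift has a median of -3.1 kcal/mol, eight of ten from -3.7 kcal/mol to -2.6 kcal/mol; among those counted, this step lies inside that span.

As to a further step of the class, the class's rule gives that step's reaction energy at ωB97M-V/def2-TZVP as the one at M06-2X/def2-TZVP less 3.1 kcal/mol; 0.6 kcal/mol is the margin, that span's farthest reach from its median; such a margin covers the move from one level to the other and says nothing of the error left at the second.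

This step by the rule: -20.0 kcal/mol less 3.1 kcal/mol comes to -23.1 kcal/mol, against -23.3 kcal/mol at ωB97M-V/def2-TZVP, 0.2 kcal/mol away, inside the margin.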